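Let us take stock of what the forecaster could see, and what not. It had the drawn structures, the list of bonds that change, and the level and medium of the calculation. It had no energy, no distance and no bond order. You have the same drawing before you: `[H]/N=[CH:5]/[C:9](N)=[C:2](/C)[CH:4]=O>>C[C:2]#[C:9]N.[H]/N=[CH:5]/[CH:4]=O`.

What does the drawing say? In the reactant `[H]/N=[CH:5]/[C:9](N)=[C:2](/C)[CH:4]=O`, C9 carries an amino group and the imine carbon C5. Its doubly bonded neighbour C2 carries a methyl group and the formyl carbon C4. On the product side there are two molecules, `C[C:2]#[C:9]N` and `[H]/N=[CH:5]/[CH:4]=O`. So C9-C5 breaks, C2-C4 breaks, and C4-C5 forms. The reacting atoms C2, C9, C5 and C4 make up a ring of four atoms at the transition state.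

How did the forecaster reason from there? The forecaster pictured the formyl carbon being handed from C2 to C5 within that four-membered arrangement. It reasoned that the reactant should owe some stability to conjugation between the amino group, the enal and the imine, and that this would be given up. The forecaster argued that two carbon-carbon single bonds would be paid for with only one new bond and a tighter C9-C2 link. It expected a costly step on that account. The forecaster inferred that the transition state should look like the products. C2-C4 was expected to be stretched a good deal, and C4-C5 was expected to be closing already. The forecaster thought that the amino group and the carbonyl group could ease the cost by taking up some charge, and it held that this would not outweigh the rest.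

Now to the saddle point itself, geometry to begin with. The calculation gives 1.76 Å for C4-C5 and 2.17 Å for C9-C5 and 1.55 Å for C2-C4 at the transition state. Which of the two breaking bonds is the stretched one? Here C9-C5 at the transition state, 2.17 Å, is longer than C2-C4, 1.55 Å.

A word on terms for what comes next: by bond order is meant the Wiberg bond order in the IAO basis, by charge the IAO charge, at B3LYP-D3(BJ)/def2-SVP on the data set's geometries. How much of each bond is there at the saddle point? The calculation gives a C4-C5 bond order of 0.63 at the transition state, a C9-C5 bond order of 0.25 and a C2-C4 bond order of 0.85. The link that becomes the triple bond shows a C9-C2 bond order of 1.88. On how far each has come: C4-C5 has made 62% of its change in bond order, and C9-C5 has made 76% of its change in bond order. For the formyl carbon's old bond, C2-C4 has made 19% of its change in bond order. Set beside its two partners, at the transition state, C2-C4 is less advanced than C4-C5, and at the transition state, C2-C4 is less advanced than C9-C5. Over the whole set, on average the three forming and breaking bonds stand at 52% of their change in bond order at the transition state. The spread among the bonds is expressed as a synchronicity of 0.69 at the transition state. And the charges that the forecaster had in mind? The calculation finds C9 with a charge of 0.14 e at the transition state and C4 with a charge of 0.18 e.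

Next you need the energies, and a convention for them: what follows is electronic energy at B3LYP-D3/TZVP in the gas phase wherever nothing else is named, with each barrier counted from the reactant as the data set optimised it on its own. The energies are the RGD1 data set's own, at B3LYP-D3/TZVP; the set assigned the saddle point to this reaction with a trained classifier and reports no path followed from it at a DFT level; bond orders and charges are ours, at B3LYP-D3(BJ)/def2-SVP on the data set's geometries. How high is the saddle point? The calculation gives a barrier of 91.2 kcal/mol in electronic energy at B3LYP-D3/TZVP in the gas phase (above the reactant as the data set optimised it on its own). For the two sides set against each other it gives a reaction energy of 51.1 kcal/mol in electronic energy at B3LYP-D3/TZVP in the gas phase (between the molecules of the two sides, each as the data set optimised it on its own). For the back reaction that leaves a 40.1 kcal/mol reverse barrier in electronic energy at B3LYP-D3/TZVP in the gas phase (above the separate products, each as the data set optimised it on its own).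

That brings you to the four commitments, one at a time. On the height: the blind forecast of 55.0 kcal/mol for the barrier in electronic energy at B3LYP-D3/TZVP in the gas phase (above the reactant as the data set optimised it on its own) came out 36.2 kcal/mol too low. On the new bond: the blind forecast of 2.00 Å for C4-C5 at the transition state came out 0.24 Å too long. On the formyl carbon's old bond: the forecast of 2.10 Å for C2-C4 came out 0.55 Å too long. On the look of the saddle point: the blind forecast that the transition state would be late does not hold: the transition state is central.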